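Here is the reaction I have to think through: `c1n(c(c2cc(N3CCNCC3)ccc2c1)=O)CC(=O)N[C@@H](CC(O)=O)[C:5]#[CH:2].c1c([N:4]=[N+:7]=[N-:3])ccc(c1)OC>>c1(N2CCNCC2)ccc2ccn(CC(=O)N[C@H]([c:5]3[n:3][n:7][n:4]([cH:2]3)-c3ccc(cc3)OC)CC(O)=O)c(c2c1)=O`.

C2-N4 has to form. C5-N3 has to form. I see no bond drawn as breaking. As drawn, the step is a cycloaddition of an azide to a terminal alkyne that gives the 1,4-triazole.

Now the neighbours. C2 carries only its hydrogen. C5 carries the stereocentre, and that carbon holds the amide nitrogen and a methylene bearing the carboxylic acid. Beyond the amide nitrogen lie a fused ring system and a piperazine ring, and none of those atoms carries a label. N4 carries the anisyl ring. N3 is the terminal azide nitrogen. N7 sits between N3 and N4. In the reactants, C2-C5 is drawn triple and N7-N3 double. The product holds a five-membered ring. I read that ring off the drawing: N4 is bonded to C2 and N7, C5 to C2 and N3. In the product N3 is bonded to N7 as well, and C2 keeps its hydrogen.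

I commit to my questions now. Which of the two new bonds is the longer at the saddle point? What is the barrier, and where does the step finish? Energies and geometries were taken from a neural network potential named OrbMol v2. The potential approximates ωB97M-V with def2-TZVPD. Geometries and energies both include a correction from a small network taught on similar steps at the potential's target DFT level.

I take the lengths. C5-N3 at the saddle, 2.17 Å, is longer than C2-N4, 2.11 Å. For the finished ring, I set beside them C2-N4 at 1.35 Å at the path's end and C5-N3 at 1.36 Å at the end of the path.

Now I turn to energy. Counting starts at the isolated molecules, with gas-phase electronic energy.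

How high is the step? I write down an activation barrier of 17.6 kcal/mol. A single initial conformer stands behind the barrier.

Where does it finish? For the whole step I note a reaction energy of -75.4 kcal/mol between the isolated, relaxed molecules of the two sides.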